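Start with what is drawn. The diene is `Br[C:5]([CH:1]=[CH2:6])=[CH2:3]`, a chain of four carbons running C3, C5, C1, C6. Bromine sits on the inner carbon C5, C1 carries one hydrogen, and the two methylene ends are C3, next to the bromine-bearing carbon, and C6, on the other side of C1. The imine is `C/[N:8]=[CH:2]/c1cccc(C#N)c1`. Its N8 carries a methyl group, and its C2 carries one hydrogen and a benzene ring bearing a cyano group.

Two bonds form, one to C2 and one to N8, and a six-membered ring with one nitrogen closes. Either end of the diene can go to either atom, and that choice is the fork. On the para side C6-C2 and C3-N8 form, as in `Br[C:5]([CH:1]=[CH2:6])=[CH2:3].C/[N:8]=[CH:2]/c1cccc(C#N)c1>>C[N:8]1[CH2:3][C:5](Br)=[CH:1][CH2:6][C@@H:2]1c1cccc(C#N)c1`. On the meta side C3-C2 and C6-N8 form, as in `Br[C:5]([CH:1]=[CH2:6])=[CH2:3].C/[N:8]=[CH:2]/c1cccc(C#N)c1>>C[N:8]1[CH2:6][CH:1]=[C:5](Br)[CH2:3][C@@H:2]1c1cccc(C#N)c1`. Either way C1-C5 rises to a double bond, while C2-N8 and the two old carbon-carbon double bonds drop to single bonds. Each side comes in an exo and an endo form with the same bonds changing, which gives four paths by name: exo para, endo meta, endo para and exo meta.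

From these structures the forecaster reasoned that nitrogen and the cyano-bearing ring would draw density away from C2. It reasoned, probably mistakenly, that the bromine on C5 would push density toward the remote end C6; π donation from that position normally goes to the adjacent end C3. The forecaster expected that C6 would pair with C2 and C3 with N8, and that both para paths would lie below both meta paths. The forecaster judged that the size of the aryl ring would put exo below endo among the para paths, and that the endo meta path should be the worst of the four.

What follows is electronic energy at ωB97M-V/def2-TZVP on geometries from B3LYP-D3(BJ)/def2-SVP in the gas phase, with each barrier counted from the separated molecules, wherever nothing else is named. The blind forecast that the barriers would rise in the order the exo para path, the endo para path, the exo meta path and the endo meta path does not hold: in rising order of the barrier in electronic energy above the separated molecules at ωB97M-V/def2-TZVP//B3LYP-D3(BJ)/def2-SVP in the gas phase: the exo meta path, 20.8 kcal/mol; the exo para path, 22.0 kcal/mol, and the endo meta path, 22.1 kcal/mol, about the same; the endo para path, 25.1 kcal/mol.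

Now to the transition states, where the reacting atoms form a ring of six atoms on every path. By bond order is meant the Wiberg bond order in the IAO basis, by charge the IAO charge, at B3LYP-D3(BJ)/def2-SVP.

Take the exo para path. There C6-C2 stands at 17% of its change in bond order at the transition state of the exo para path, and C3-N8 stands at 55% of its change in bond order. The carbon-carbon bond in the making joins C6 with a charge of -0.32 e to C2 with a charge of -0.02 e. The carbon-nitrogen bond joins C3 with a charge of -0.17 e to N8 with a charge of -0.18 e.

The endo meta path makes the other pair of bonds. Here C3-C2 stands at 19% of its change in bond order at the transition state of the endo meta path, and C6-N8 stands at 57% of its change in bond order. Its carbon-carbon bond links C3 with a charge of -0.35 e with C2 with a charge of 0.01 e. Its carbon-nitrogen bond links C6 with a charge of -0.17 e with N8 with a charge of -0.20 e.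

The endo para path goes back to the para bonds. On it C6-C2 stands at 24% of its change in bond order at the transition state of the endo para path, and C3-N8 stands at 54% of its change in bond order. The atoms of the carbon-carbon bond are C6 with a charge of -0.32 e and C2 with a charge of 0.00 e. Those of the carbon-nitrogen bond are C3 with a charge of -0.18 e and N8 with a charge of -0.21 e.

The exo meta path remains. For this one C3-C2 stands at 19% of its change in bond order at the transition state of the exo meta path, and C6-N8 stands at 53% of its change in bond order. The calculation puts C3 with a charge of -0.34 e opposite C2 with a charge of -0.01 e. Across the carbon-nitrogen bond it puts C6 with a charge of -0.16 e opposite N8 with a charge of -0.18 e.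

What do the barriers say when the paths are set in pairs? The exo meta path is favoured over the exo para path, of the paths computed. Put as a gap, the barrier in electronic energy above the separated molecules at ωB97M-V/def2-TZVP//B3LYP-D3(BJ)/def2-SVP in the gas phase of the exo meta path lies 1.2 kcal/mol below that of the exo para path. Against the endo meta path, the barrier in electronic energy above the separated molecules at ωB97M-V/def2-TZVP//B3LYP-D3(BJ)/def2-SVP in the gas phase of the exo meta path lies 1.3 kcal/mol below that of the endo meta path. The whole series covers a range of 4.3 kcal/mol between the lowest and the highest value of the barrier in electronic energy above the separated molecules at ωB97M-V/def2-TZVP//B3LYP-D3(BJ)/def2-SVP in the gas phase in the series.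

Which of the two bonds has come further at the saddle point? On the para side, C3-N8 is further along than C6-C2 at the transition state of the exo para path, and C3-N8 is further along than C6-C2 at the transition state of the endo para path. On the meta side, at the transition state of the endo meta path, C3-C2 is less advanced than C6-N8, and at the transition state of the exo meta path, C3-C2 is less advanced than C6-N8. As for the position along the path, the transition state is early in all four paths.

Now the products, which differ in where the bromine-bearing carbon stands relative to C2. In rising order of the reaction energy in electronic energy between the separate, relaxed molecules of the two sides at ωB97M-V/def2-TZVP//B3LYP-D3(BJ)/def2-SVP in the gas phase: the endo meta path, -33.8 kcal/mol, and the exo meta path, -33.8 kcal/mol, and the endo para path, -33.3 kcal/mol, and the exo para path, -33.3 kcal/mol, about the same.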